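`COC(=O)[CH:4]=[N+:7]=[N-:2].CC[C:6](C)=[S:9]`

Bonds to make: C4-S9 and N2-C6, both read off this drawing: `COC(=O)[CH:4]=[N+:7]=[N-:2].CC[C:6](C)=[S:9]>>CC[C@:6]1(C)[N:2]=[N:7][C@@H:4](C(=O)OC)[S:9]1`. As drawn, from left to right, this step is a 1,3-dipolar cycloaddition of a diazo compound to a thiocarbonyl group.

The diazo molecule is a chain of three atoms, C4, N7 and N2, with a formal plus charge on N7 and a formal minus charge on N2. C4 carries one hydrogen and a methyl ester group. The other molecule has C6 doubly bonded to S9, and C6 carries a methyl group and an ethyl group. C4-S9 joins the carbon end of the chain to the sulfur, and N2-C6 joins the nitrogen end to the thiocarbonyl carbon. C4-N7 drops to a single bond, and S9-C6 drops to a single bond. The product is a neutral molecule with a new five-membered ring of one sulfur, two nitrogens and two carbons; C4 and C6 are now both stereocentres, C4 bearing S9 and C6 bearing N2 and S9. At the saddle point the reacting atoms form a ring of five atoms, and the ester group is s-cis: its carbonyl oxygen lies on the same side of its bond to C4 as the double bond C4-N7.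

Measured from the separated molecules, the two barriers share one level, B3LYP-D3(BJ)/def2-SVP in the gas phase, which also gave geometries and harmonic frequencies; in this class two molecules meet at the saddle point. No vibration is ever at rest; what all of them keep at absolute zero is the zero-point energy, and its change enters the barrier. With zero-point energy the barrier of this step reads 6.5 kcal/mol, in electronic energy 5.3 kcal/mol: they differ by the correction, +1.2 kcal/mol. Counted over 44 of the class's steps, the correction has a median of +1.4 kcal/mol; the middle four fifths reach from +1.0 kcal/mol to +1.8 kcal/mol; the step told here lies inside that range. To estimate a further step of this class, add 1.4 kcal/mol to its electronic barrier and expect to be within 0.4 kcal/mol, as for at least four in five counted steps. Here: 6.7 kcal/mol by the sum, 6.5 kcal/mol by the calculation: 0.2 kcal/mol apart, inside the margin.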